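In `c1ccc([C:5]([CH:2]=[C:8]=[O:4])=[O:10])cc1.C[N:9]=[CH2:3]>>C[N:9]1[C:8](=[O:4])[CH:2]=[C:5](c2ccccc2)[O:10][CH2:3]1`, the left side holds two molecules. In the alpha-oxoketene, a phenyl ring sits on the ketone carbon C5, whose oxygen is O10; next to C5 stands C2, which bears one hydrogen and is double-bonded to the ketene carbon C8, and C8 is double-bonded in turn to O4. In the imine, N9 bears a methyl group and is double-bonded to C3, a methylene end with two hydrogens. The step drawn here, read from left to right, is a [4+2] cycloaddition of an alpha-oxoketene with an imine to a 2,3-dihydro-1,3-oxazin-4-one. The right side is one molecule, built on a six-membered ring of N9, C8, C2, C5, O10 and C3. O10-C3 forms, joining the ketone oxygen to the methylene carbon, and C8-N9 forms, joining the ketene carbon to the imine nitrogen. C2-C8 drops to a single bond, O10-C5 drops to a single bond, and C3-N9 drops to a single bond. C5-C2 rises to a double bond. The ring carbon C5 carries the ring oxygen O10 on one side of this double bond, and the ring carbon C8 with its oxygen O4 and nitrogen N9 forms an amide group on the other. A reaction energy is the difference between the separate, relaxed molecules of the two sides; the two levels differ in how the energy is computed, not in the structures: the geometries are those of B3LYP-D3(BJ)/def2-SVP; the comparison is of electronic energies in the gas phase. From B3LYP-D3(BJ)/def2-SVP to B3LYP-D3(BJ)/def2-TZVP this step's reaction energy goes from -43.8 kcal/mol to -35.5 kcal/mol, a shift of +8.3 kcal/mol. Within the class, over 40 counted steps, the median shift is +11.1 kcal/mol, with eight of ten between +8.6 kcal/mol and +12.3 kcal/mol; this step, one of those counted, lies under that span. For a further step in this class, the class's rule gives that step's reaction energy at B3LYP-D3(BJ)/def2-TZVP as the one at B3LYP-D3(BJ)/def2-SVP plus 11.1 kcal/mol, with a margin of 2.5 kcal/mol, as far as that span reaches from the median; the margin tells how well the one level can stand in for the other in this class, not how accurate either is. On this step: -43.8 kcal/mol plus 11.1 kcal/mol gives -32.7 kcal/mol, against -35.5 kcal/mol at B3LYP-D3(BJ)/def2-TZVP; the difference, 2.8 kcal/mol, is outside the margin.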